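`[CH:9]#[N+:2][CH2-:8].C[C:6]([N+](=O)[O-])=[CH2:4]>>C[C@:6]1([N+](=O)[O-])[CH2:8][N:2]=[CH:9][CH2:4]1`

`[CH:9]#[N+:2][CH2-:8].C[C:6](C=O)=[CH2:4]>>C[C@:6]1(C=O)[CH2:8][N:2]=[CH:9][CH2:4]1`

Taken from left to right as drawn, the one reaction is a 1,3-dipolar cycloaddition of a nitrile ylide to an alkene and so is the other.

The single change between the two reactions is one group: a nitro group in the nitro member, a formyl group in the formyl member. On each side of both reactions this group sits on C6, itself an atom whose bonds change. The left-hand side holds two molecules: the nitrile ylide, with C8 as its methylene carbon and C9 as the carbon of its triple bond to nitrogen, and the alkene, with its double bond between C4 and C6. The right-hand side holds one molecule with a five-membered ring. The new bonds on that side are C9-C4 and C8-C6. The C4-C6 double bond drops to a single bond, and the carbon-nitrogen triple bond of the ylide stands as a carbon-nitrogen double bond in the ring. No pair of atoms bonded on the left-hand side is separated on the right-hand side.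

A difference of 1.0 kcal/mol or less is too close to call; above that, the lower reaction energy is the more negative or less positive one; a reaction energy is, for both members, the difference between the separate, relaxed molecules of the two sides, left-hand side subtracted from right-hand side; reactants and products keep the structures optimised at B3LYP-D3(BJ)/def2-SVP, where their harmonic frequencies are computed as well; only the kind of energy changes; level and medium stay B3LYP-D3(BJ)/def2-SVP and the gas phase; each free energy is that of ideal gases at 1 atm and 298.15 K; a product that is one molecule has less free motion than the two reactants had, and only the free energy counts that loss of entropy. For the reaction energy in electronic energy the calculation returns -71.1 kcal/mol for the nitro member and -65.7 kcal/mol for the formyl member: a difference of 5.4 kcal/mol, and the nitro member lies lower. In free energy the nitro member shows a reaction energy of -52.0 kcal/mol, the formyl member one of -46.9 kcal/mol: a difference of 5.1 kcal/mol, and the nitro member lies lower. On paper, the formyl member's reaction forwards and the nitro member's backwards add up to an exchange, whose energy is the formyl member's reaction energy less the nitro member's. On going from electronic energy to free energy the reaction energy of the nitro member shifts by +19.1 kcal/mol, the one of the formyl member by +18.8 kcal/mol; with its sign, the difference is +5.4 kcal/mol before and +5.1 kcal/mol after the change, 0.3 kcal/mol apart. The count for this class covers 149 pairs built from 176 reactions: one reaction energy shifts by 19.3 kcal/mol and a pair's difference by 0.6 kcal/mol (median sizes); in eight pairs out of ten the difference changes by 1.0 kcal/mol at most; a lower member can be named in electronic energy in 115 pairs: in free energy the same member is lower in 103, the other in none, and the call is too close in 12; this pair is part of that count. Given a further pair from this class, the difference in electronic energy is kept as the estimate in free energy, with 1.0 kcal/mol either way covering eight cases out of ten; of the 115 ranked pairs the ranking survives in 103; one reaction energy alone shifts by 19.3 kcal/mol in the median, at least double the 0.6 kcal/mol of a difference; what is measured is the change of the kind of energy, not the error of the harmonic treatment. In this pair the difference changes by 0.3 kcal/mol, within the rule's 1.0 kcal/mol; and the nitro member keeps the lower reaction energy from electronic energy to free energy.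

How often such an estimate holds was counted on some computed cases of the class; for further cases it may hold less often.

The electronic reaction energies are better taken from ωB97M-V/def2-TZVP, which on the same geometries gives -77.6 kcal/mol for the nitro member and -72.7 kcal/mol for the formyl member.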